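Look at `C/[N:2]=[CH:3]/[CH:9]=[CH:7]\[O:5][C:1](=O)c1ccc(C(F)(F)F)cc1>>C[N:2](/[CH:3]=[CH:9]\[CH:7]=[O:5])[C:1](=O)c1ccc(C(F)(F)F)cc1`: the bond to be made is N2-C1 and the bond to be broken is O5-C1. As drawn, from left to right, this step is a 1,5-shift of an acyl group from oxygen to nitrogen. What is the reactant? It is an open chain of five atoms, running O5, C7, C9, C3, N2, with an acyl group on its oxygen end. O5 is the ester oxygen of an enol ester, bonded to C1 and to C7. C1 carries its carbonyl oxygen and a benzene ring, and that ring bears a trifluoromethyl group para to C1. C7 and C9 each bear one hydrogen and are joined by a double bond, drawn with C3 and O5 cis across it. C3 bears one hydrogen too, has a single bond to C9 and a double bond to N2, so that end of the chain is an imine. And N2? It bears a methyl group and no hydrogen. Neither structure carries a formal charge.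

What happens to the chain in the same step? C3-C9 rises to a double bond and C7-O5 rises to a double bond, while N2-C3 drops to a single bond and C9-C7 drops to a single bond. What is new in the product? O5 is now the aldehyde oxygen on C7, and N2 is an amide nitrogen bearing C1, C3 and its methyl group. The new double bond between C3 and C9 is drawn with N2 and C7 cis across it.

Both barriers are electronic energies in the gas phase, counted from the reactant at its lowest located minimum, on geometries from B3LYP-D3(BJ)/def2-SVP. +2.1 kcal/mol: by so much this step's barrier moves from B3LYP-D3(BJ)/def2-SVP, 11.8 kcal/mol, to B3LYP-D3(BJ)/def2-TZVP, 13.9 kcal/mol. Of its class 96 steps are computed alike: for them that move has a median of +1.9 kcal/mol, and eight of ten lie between +0.8 kcal/mol and +2.5 kcal/mol: this step lies inside that span. A next step of this class computed alike: its barrier at B3LYP-D3(BJ)/def2-SVP plus the class's median, give or take 1.1 kcal/mol, is what to expect at B3LYP-D3(BJ)/def2-TZVP: it held in eight of ten or more of these steps. For this step the sum is 13.7 kcal/mol and the barrier at B3LYP-D3(BJ)/def2-TZVP 13.9 kcal/mol: 0.2 kcal/mol apart, within the allowance; without the median added the miss is 2.1 kcal/mol; this step is one of the 96 steps counted.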